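An amidine group and a primary amide group sit on the same alkene carbon in the reactant of `[H]/N=[C:1](/N)[C:6](=C)[C:2](N)=[O:5]>>[H]/N=[C:1](/N)[O:5][C:2](N)=[C:6]=C`. Steps of two public data sets, computed anew, with the same pattern of forming, breaking and order-changing bonds between the same elements make up its class. The reactant is one neutral, open-chain molecule. C6 is its central carbon: it carries a terminal methylene group through a double bond, and its two single bonds run to C1 and to C2. C1 is the carbon of the amidine group; beyond C6 it bears an amino group and an imine nitrogen, and that nitrogen carries one hydrogen. C2 is the carbon of the amide group; beyond C6 it bears an amino group of its own and the carbonyl oxygen O5. O5 and C1 share no bond in the reactant, and the path between them runs through C2 and C6. Four bonds change, and all four lie among these four atoms. C1-O5 forms and C1-C6 breaks, so the amidine group passes from carbon to oxygen. C2-O5 drops to a single bond and C2-C6 rises to a double bond. The amino groups on C1 and C2, the imine nitrogen on C1 and the methylene group on C6 stay where they are drawn, and no hydrogen changes its atom. At the saddle point the reacting atoms form a ring of four atoms: C1, C6, C2 and O5. The product is an open-chain allene: C6 now bears two double bonds, to C2 and to the methylene carbon, and O5 bridges C1 and C2 through two single bonds. On geometries from B3LYP-D3(BJ)/def2-SVP throughout: electronic energies in the gas phase, with barriers from the minimum at the reactant end of the path. This step's barrier is 82.2 kcal/mol at M06-2X/def2-TZVP and 80.8 kcal/mol at ωB97M-V/def2-TZVP: it moves by -1.4 kcal/mol. Among the 241 steps of its class computed alike the median move is -0.4 kcal/mol; between -1.3 kcal/mol and +0.7 kcal/mol lie eight of ten: this step lies under the lower end of that span. The class's median move, -0.4 kcal/mol, is small: what counts on a next step of this class computed alike is the allowance: the barrier at M06-2X/def2-TZVP with the median added came within 1.1 kcal/mol of the barrier at ωB97M-V/def2-TZVP in eight of ten or more of these steps. This step's own sum, 81.8 kcal/mol, misses its barrier at ωB97M-V/def2-TZVP by 1.0 kcal/mol: within the allowance; that allowance is the span's longer side: a step can lie beyond the nearer end of the span and within the allowance; without the median added the miss is 1.4 kcal/mol; this step is one of the 241 steps counted.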